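Before anything is argued, the drawing has to be on the table: `C1[O:5][CH2:9][C@@H:7]2[CH2:1][C@H:8]12>>C([OH:5])/[CH:8]=[CH:1]\[CH:7]=[CH2:9]`.

The forecaster thought that the whole bicyclic ether would unravel in one motion into an open conjugated dienol. What can anyone check in that drawing? C1, C7 and C8 form a three-membered ring, and that ring shares C7-C8 with a five-membered ring that holds O5 and C9. The product is an open chain with a hydroxyl group at one end and two carbon-carbon double bonds along it. Three bonds break: C1-H1, C7-C8 and C9-O5. One bond forms: O5-H1. C1-C8 rises to a double bond, and so does C7-C9. Followed around through these changes, O5, H1, C1, C8, C7 and C9 make a ring of six atoms.

What would such a step cost? The forecaster reasoned that three bonds breaking in one step would demand a lot of reorganisation. The forecaster judged that the framework would hold the hydrogen at a poor angle to the oxygen. Opening the three-membered ring should cost energy of its own, and the shift of the hydrogen should add to that. The forecaster reasoned that these costs would make up the barrier.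

And what would the saddle point look like? C7-C8 was expected to stretch the most because that bond should be weak. The hydrogen transfer was expected to trail it, and C1-H1 should be stretched only moderately. The forecaster inferred that one bond largely gone and another only partly broken would put the saddle point midway between reactant and product.

Each of these claims needs its own number, and an energy means nothing until its terms are fixed. So, before any energy: what follows is electronic energy at ωB97M-V/def2-TZVP on geometries from B3LYP-D3(BJ)/def2-SVP in the gas phase wherever nothing else is named, with each barrier counted from the minimum at the reactant end of the path.

How high is the climb, then? The calculation finds a barrier in electronic energy above the minimum at the reactant end of the path at ωB97M-V/def2-TZVP//B3LYP-D3(BJ)/def2-SVP in the gas phase that comes to 98.2 kcal/mol. The blind forecast of 60.0 kcal/mol for the barrier in electronic energy above the minimum at the reactant end of the path at ωB97M-V/def2-TZVP//B3LYP-D3(BJ)/def2-SVP in the gas phase came out 38.2 kcal/mol too low. Next comes a reaction energy of 10.0 kcal/mol in electronic energy between the minima at the two ends of the path at ωB97M-V/def2-TZVP//B3LYP-D3(BJ)/def2-SVP in the gas phase.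

What does the hydrogen do on the way up? The path opens with a C1-H1 distance of 1.09 Å at the reactant end of the path and comes to a C1-H1 distance of 1.96 Å at the transition state. The forecast of 1.35 Å for C1-H1 came out 0.61 Å too short. The other side of that transfer is O5-H1, with an O5-H1 distance of 1.03 Å and an O5-H1 distance of 0.97 Å at the product end of the path.

And the bond shared by the two rings? For this one the computed path has a C7-C8 distance of 1.51 Å at the reactant end of the path and a C7-C8 distance of 1.60 Å at the transition state. Turning to that distance, the forecast of 2.20 Å for C7-C8 came out 0.60 Å too long. One more length is needed, that of the carbon-oxygen bond, and the optimised structures have a C9-O5 distance of 1.42 Å at the reactant end of the path and a C9-O5 distance of 2.07 Å at the transition state.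

A distance alone does not say how much bonding remains at the saddle point, so what does? By bond order is meant the Wiberg bond order in the IAO basis, by charge the IAO charge, at B3LYP-D3(BJ)/def2-SVP. The three bonds on their way out stand at a bond order of 0.17 for C1-H1 at the transition state, a bond order of 0.75 for C7-C8 and a bond order of 0.35 for C9-O5. The incoming bond to the oxygen shows a bond order of 0.68 for O5-H1. The two carbon-carbon links of the coming diene show a bond order of 1.10 for C1-C8 and a bond order of 1.25 for C7-C9.

Is the travelling hydrogen charged on its way across? The calculation sets H1 with a charge of 0.14 e at the reactant end of the path beside H1 with a charge of 0.32 e at the transition state. The carbon it leaves shows C1 with a charge of -0.28 e at the reactant end of the path and C1 with a charge of -0.46 e at the transition state.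

How far has each bond come by the saddle point? O5-H1 has made 79% of its change in bond order, and C1-H1 has made 83% of its change in bond order. C7-C8 has made 21% of its change in bond order, and C9-O5 has made 65% of its change in bond order. What of the sequence? Along the path the bonds change in one stage, and along the path C1-H1 and O5-H1 change together. Along the path C1-H1 changes before C7-C8. The forecast that the hydrogen transfer would trail the breaking of C7-C8 does not hold. On average the four forming and breaking bonds stand at 62% of their change in bond order at the transition state. On the place of the saddle point along the path, the blind forecast that the transition state would be central does not hold: the saddle point is late.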